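How high is the barrier when the isopropyl radical adds to this vinyl group, and how long is the forming bond at the saddle point?

Let us begin with what the forecaster had in front of it: the structures and the bonds that change, and no number from the calculation. Here is the reaction as drawn: `[CH:9]([c:6]1cc(Cn2c(cc(n2)C(O)=O)C)c2nc(N3CCC=CC3)sc2c1)=[CH2:2].C[CH:4]C>>c1c(C)n(nc1C(=O)O)Cc1c2c(c[c:6]([CH:9][CH2:2][CH:4](C)C)c1)sc(n2)N1CC=CCC1`. In kind, the step is an addition of a carbon radical at the unsubstituted end of a vinyl arene.

Read the drawing slowly. The substrate is a benzothiazole with a tetrahydropyridine ring on its thiazole part, a pyrazole acid attached through a methylene group, and a vinyl group on C6. In that vinyl group, C9 is the carbon bonded to C6, and C2 is the methylene end. C4 is the radical carbon of the isopropyl radical, and it carries two methyl groups. C2-C4 forms and C2-C9 becomes single. C9-C6 is drawn single on both sides. In the product the unpaired electron is drawn on C9.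

Now to the reasoning. The forecaster reasoned that C2 should be open to attack, since it bears only hydrogens. It expected the new radical at C9 to spread into the fused ring system. The forecaster thought the step should be strongly downhill, because a pi bond would be traded for a stronger sigma bond. It judged that the two methyl groups on C4 should cost only a slight penalty. The forecaster reasoned that the barrier should combine the intrinsic cost of adding to a styrene-like alkene with the attraction between the partners that would be partly lost at the saddle point. It expected that transition state to be early, with the forming bond long, as in an alkyl radical addition of this kind.

Turning to the calculation, energies are gas-phase electronic energy, measured from the two partners' complex. The energies and coordinates were produced by OrbMol v2 (a neural network potential).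

Take the energies of the step. The addition comes with a -29.5 kcal/mol reaction energy from start to end of the path. The partners face a 6.1 kcal/mol barrier; the blind guess of 7.0 kcal/mol for the barrier turned out 0.9 kcal/mol too high. The start is one located arrangement of the partners, in one conformer, which need not be the lowest.

Next come the bonds around the radical centre. The vinyl bond appears as C2-C9 measuring 1.33 Å at the reactant end of the path, with C2-C9 measuring 1.35 Å at the transition state and C2-C9 measuring 1.49 Å at the product end of the path. The link to the ring appears as C9-C6 measuring 1.47 Å at the reactant end of the path, with C9-C6 at 1.46 Å in the transition structure and C9-C6 measuring 1.40 Å at the path's end.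

That leaves the new bond between the two partners. The optimised product has a C2-C4 length of 1.54 Å at the product end. The computed saddle point shows C2-C4 of length 2.34 Å at the saddle point; the guess of 2.32 Å for C2-C4 proved 0.02 Å too short. The potential imitates ωB97M-V in def2-TZVPD.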